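Read from left to right, the structures of `N#C[C-:5]([N+:1](c1ccccc1)=[CH2:4])[C:8](C(F)F)=[O:9]>>N#C[C:5]1=[C:8](C(F)F)[O:9][CH2:4][N:1]1c1ccccc1` place a formal negative charge on C5 and a formal positive charge on N1. C5 bears the cyano group and is bonded to N1 and to the carbonyl carbon C8. N1 bears the phenyl group and is joined by a double bond to the methylene end C4. C8 bears the difluoromethyl group and is joined by a double bond to O9. As drawn, from left to right, this step is a ring closure of an acyl azomethine ylide to a 4-oxazoline. The drawn product holds a five-membered ring. C4-O9 forms and closes that ring. In the drawing, N1-C4 drops to a single bond, C8-O9 drops to a single bond, and C5-C8 rises to a double bond.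

How high is the saddle point between these two structures, and what becomes of that figure when the kind of energy changes? Where does the step end, measured from the reactant? Energies are given in electronic energy at ωB97M-V/def2-TZVP//B3LYP-D3(BJ)/def2-SVP in the gas phase and a barrier is counted from the reactant at its lowest located minimum, unless something else is named. In the calculation, the step has a barrier that comes to 6.3 kcal/mol above the reactant at its lowest located minimum, in electronic energy at ωB97M-V/def2-TZVP//B3LYP-D3(BJ)/def2-SVP in the gas phase. Zero-point energy is the next term to enter, and the step then shows a barrier that comes to 6.6 kcal/mol above the reactant at its lowest located minimum, in electronic energy with zero-point energy at ωB97M-V/def2-TZVP//B3LYP-D3(BJ)/def2-SVP in the gas phase. Enthalpy comes next, with a barrier that comes to 6.0 kcal/mol above the reactant at its lowest located minimum, in enthalpy at ωB97M-V/def2-TZVP//B3LYP-D3(BJ)/def2-SVP in the gas phase. Free energy with every mode treated as harmonic yields a barrier that comes to 7.4 kcal/mol above the reactant at its lowest located minimum, in free energy (harmonic, 1 atm) at ωB97M-V/def2-TZVP//B3LYP-D3(BJ)/def2-SVP in the gas phase. At the other standard state, the harmonic treatment yields a barrier that comes to 7.4 kcal/mol above the reactant at its lowest located minimum, in free energy (harmonic, 1 M) at ωB97M-V/def2-TZVP//B3LYP-D3(BJ)/def2-SVP in the gas phase.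

The soft vibrations can be handled differently. The treatment of low modes after Grimme gives each vibration an entropy between that of a harmonic oscillator and that of a free rotor, closer to the rotor the softer the vibration, while zero-point energy and enthalpy stay harmonic. With this treatment, the step has a barrier that comes to 7.2 kcal/mol above the reactant at its lowest located minimum, in free energy (low modes after Grimme, 1 atm) at ωB97M-V/def2-TZVP//B3LYP-D3(BJ)/def2-SVP in the gas phase. Its counterpart at the other standard state is a barrier that comes to 7.2 kcal/mol above the reactant at its lowest located minimum, in free energy (low modes after Grimme, 1 M) at ωB97M-V/def2-TZVP//B3LYP-D3(BJ)/def2-SVP in the gas phase.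

The last question is where the step leads. The step shows a reaction energy that comes to -5.2 kcal/mol between the minima at the two ends of the path, in electronic energy at B3LYP-D3(BJ)/def2-SVP in the gas phase. The step has a reaction energy that comes to -8.6 kcal/mol between the minima at the two ends of the path, in electronic energy at ωB97M-V/def2-TZVP//B3LYP-D3(BJ)/def2-SVP in the gas phase.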